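Start with the bonds, because everything else hangs on them. In `O=[S:7]1(=O)[CH2:2][CH:3]=[C:5](c2ccccc2F)[CH2:4]1` the sulfur S7 is held in a five-membered ring by two bonds to methylene carbons. C2-S7 breaks, and C4-S7 breaks as well. What is left behind? Sulfur dioxide, `O=S=O`, and an open chain, `Fc1ccccc1[C:5]([CH:3]=[CH2:2])=[CH2:4]`. Follow the carbon skeleton and you see the rest: C2-C3 rises to a double bond, C5-C4 rises to a double bond, and C3-C5 drops to a single bond. The fluorophenyl group stays on C5 throughout and none of its bonds is touched.

Now you ask me: how high is the barrier? I answer with questions of my own. Which kind of energy do you mean? And from which starting point do you count? One saddle point can carry several numbers, all of them correct, so we fix a convention before we quote anything: energies are given in electronic energy at ωB97M-V/def2-TZVP//B3LYP-D3(BJ)/def2-SVP in the gas phase, unless something else is named, and a barrier is counted from the reactant at its lowest located minimum.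

With that fixed, the calculation finds a barrier of 33.5 kcal/mol in electronic energy above the reactant at its lowest located minimum at ωB97M-V/def2-TZVP//B3LYP-D3(BJ)/def2-SVP in the gas phase. That is the bare number, and we now dress it one layer at a time.

What does the zero-point energy do? Here going from electronic energy to electronic energy with zero-point energy at B3LYP-D3(BJ)/def2-SVP in the gas phase lowers the barrier, counted from the reactant at its lowest located minimum, by 2.1 kcal/mol. You then hold a barrier of 31.4 kcal/mol in electronic energy with zero-point energy above the reactant at its lowest located minimum at ωB97M-V/def2-TZVP//B3LYP-D3(BJ)/def2-SVP in the gas phase.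

Next layer, the enthalpy: going from electronic energy to enthalpy at B3LYP-D3(BJ)/def2-SVP in the gas phase lowers the barrier, counted from the reactant at its lowest located minimum, by 1.8 kcal/mol. The climb comes out as a barrier of 31.7 kcal/mol in enthalpy above the reactant at its lowest located minimum at ωB97M-V/def2-TZVP//B3LYP-D3(BJ)/def2-SVP in the gas phase.

Then the free energy, where going from electronic energy to free energy (harmonic, 1 atm) at B3LYP-D3(BJ)/def2-SVP in the gas phase lowers the barrier, counted from the reactant at its lowest located minimum, by 2.5 kcal/mol. For the step this means a barrier of 31.0 kcal/mol in free energy (harmonic, 1 atm) above the reactant at its lowest located minimum at ωB97M-V/def2-TZVP//B3LYP-D3(BJ)/def2-SVP in the gas phase.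

Does the standard state matter here? The same saddle point shows a barrier of 31.0 kcal/mol in free energy (harmonic, 1 M) above the reactant at its lowest located minimum at ωB97M-V/def2-TZVP//B3LYP-D3(BJ)/def2-SVP in the gas phase.

Now the starting point of the count. There is one reactant molecule, yet the path itself ends on the reactant side in a minimum of its own. Counted from there, the computed value is a barrier of 34.0 kcal/mol in electronic energy above the minimum at the reactant end of the path at ωB97M-V/def2-TZVP//B3LYP-D3(BJ)/def2-SVP in the gas phase. Note the zero whenever you quote either number.

One refinement remains, the treatment of low modes after Grimme. In it the entropy of every vibration is placed between that of a harmonic oscillator and that of a free rotor, closer to the rotor the softer the vibration is, while zero-point energy and enthalpy remain harmonic. What does our ring opening look like with it? You obtain a barrier of 31.0 kcal/mol in free energy (low modes after Grimme, 1 atm) above the reactant at its lowest located minimum at ωB97M-V/def2-TZVP//B3LYP-D3(BJ)/def2-SVP in the gas phase.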